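`N#Cc1cccc(-c2ccc(-[c:9]3[n:6][s:2][c:4](=O)[o:1]3)o2)c1`

Reading this as a synthetic chemist, I start at the ring that has to come apart. It is a five-membered ring of O1, C4, S2, N6 and C9, and C4 carries a carbonyl oxygen outside the ring, so C4 sits between O1 and S2 and is bound to three heteroatoms. C9, on the other side of O1, is bound to N6 and to a furan carbon next to the furan oxygen. At the other carbon next to that oxygen stands a phenyl ring with a cyano group meta to the furan. N6 has only C9 and S2 as neighbours, and S2 has only N6 and C4. The whole reaction is `N#Cc1cccc(-c2ccc(-[c:9]3[n:6][s:2][c:4](=O)[o:1]3)o2)c1>>N#Cc1cccc(-c2ccc([C:9]#[N+:6][S-:2])o2)c1.O=[C:4]=[O:1]`. Counting neighbours is enough to see what leaves. Two bonds break: C9-O1 on one side of the ring and S2-C4 on the other. C4 leaves with O1 and its carbonyl oxygen as carbon dioxide, and C4-O1 is a double bond in that molecule as drawn. The other fragment keeps the nitrogen and the sulfur joined. C9-N6 is drawn as a triple bond there, with a formal plus charge on N6 and a formal minus charge on S2, which makes this product a nitrile sulfide. The furan, the phenyl ring and the cyano group come through with no bond changed. One molecule goes in and two come out. How high is the barrier to this fragmentation?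

Energies are electronic, at B3LYP-D3(BJ)/def2-SVP; the barrier is counted from the minimum at the reactant end of the path; each number in a solvent rests on single points at the gas-phase geometries and is set against the gas phase; 0.5 kcal/mol or less counts as about the same. For this fragmentation the calculation finds a barrier of 35.6 kcal/mol in the gas phase. On the product side, O1 has C4 as its one neighbour, and C9 has N6 and the furan carbon. The conductor-like model lowers the barrier by 0.3 kcal/mol in acetonitrile and lowers it by 0.1 kcal/mol in toluene: both count as about the same as in the gas phase. C9 stays bonded to the furan carbon on both sides of the equation. SMD lowers the barrier by 0.7 kcal/mol in acetonitrile and lowers it by 0.6 kcal/mol in toluene. S2 ends the step with a single neighbour, N6, as drawn. Which of the two continuum models is used, the conductor-like one or SMD, moves the barrier by no more than 0.5 kcal/mol for either solvent. C4 ends with two oxygen neighbours and no sulfur as drawn. The charges are IAO charges. The labelled atoms are the ring oxygen O1, the ring sulfur S2, the ring carbons C4 and C9 and the ring nitrogen N6 as drawn, and at them C9-O1 and S2-C4 break, while C9-N6 becomes the triple bond of the nitrile sulfide and C4-O1 a double bond of carbon dioxide. At the transition state the labelled atoms bear 0.21 e less charge, signs aside, than at the reactant end of the path. In every 100 steps computed alike whose labelled atoms bear over 0.10 e less charge, signs aside, at the transition state, acetonitrile in the conductor-like model lowers the barrier in 31, raises it in 34 and leaves it about the same in 35: this step belongs to the 35 with about the same barrier; in SMD acetonitrile lowers this step's barrier. On the same geometries the more reliable ωB97M-V/def2-TZVP gives this step a gas-phase barrier of 44.0 kcal/mol.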